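`FC(F)(F)c1nc(OCc2c(noc2C(C)C)-c2c(Cl)cccc2Cl)c[cH:6][c:3]1[N:7]([CH3:1])[C:4](=[O:8])[c:2]1[cH:5]ccc(C(=O)O)c1`

The part that moves is C4-N7, the bond between the carbonyl carbon and the amide nitrogen, in this molecule: `FC(F)(F)c1nc(OCc2c(noc2C(C)C)-c2c(Cl)cccc2Cl)c[cH:6][c:3]1[N:7]([CH3:1])[C:4](=[O:8])[c:2]1[cH:5]ccc(C(=O)O)c1`

The motion is a turn around the bond from carbon to nitrogen of an N-aryl amide. On the carbonyl side sits the benzoyl ring with its acid group, and on the nitrogen side sit methyl C1 and the pyridine ring, attached through C3. OrbMol v2 (a neural network potential) gave both energies and geometries.

The forecast came first, written with sight of the kind of step, the drawing and a short note on the start, and no number. The forecaster saw that the start, with methyl C1 beside O8, set the rings next to each other, the usual choice of methyl anilides, with the pyridine ring held upright by its ortho trifluoromethyl group and stacked loosely against the benzoyl ring. The end, with C3 beside O8, looked worse to the forecaster, as the oxygen faced the ring edge and the fluorinated group while the methyl pressed on the benzoyl ring, though the electron-poor ring softened this a little. The barrier, the forecaster reasoned, came from breaking the donation from nitrogen into the carbonyl, which was already weaker than in simple amides as the benzoyl ring competed and the nitrogen bore an electron-withdrawing aryl group. Twisting also released some of the crowding of the starting form, which pulled the estimate well under that of ordinary amides. At the saddle point the forecaster pictured the nitrogen going pyramidal and the axis stretching toward a single bond.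

Now the calculation. OrbMol v2 stands in for ωB97M-V in def2-TZVPD. At the outset C1 stands on the side of O8, and at the finish C3 does. The torsion angle O8-C4-N7-C1 goes from about -5° at the outset to 62° at the top and to about 155° at the finish, and the torsion O8-C4-N7-C3 is about -160° at the outset, -66° at the top and about -10° at the finish. At the top C1 and C3 straddle the carbonyl plane and lean toward O8. Gas-phase electronic energy is meant, counted from the first minimum. The computation finds a barrier of 12.6 kcal/mol. A single starting conformer lies behind the barrier. For the barrier the guess came to 14.0 kcal/mol, 1.4 kcal/mol too high. The second minimum sits 1.9 kcal/mol above the first, which leaves a return barrier of 10.7 kcal/mol. The forecast of 3.0 kcal/mol for the end minus the start came out 1.1 kcal/mol too high.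

At the top C4-N7 stands at 1.45 Å; it is 1.38 Å at the outset and 1.38 Å at the finish. The forecast of 1.44 Å for the axis at the saddle point ended up 0.01 Å too short. The sum of the three bond angles at N7 moves from 356° through about 335° at the top to 358°. C4-C2 is 1.49 Å at the top, against 1.50 Å at the outset and 1.50 Å at the finish. The group joined through C4-C2 turns as well: the twist about C4-C2 (zero when flat) moves from about 40° through about 10° at the top to about 35°. At the outset the tilt about C3-N7, counted from flat, is about 80°, at the top about 75°, at the finish about 80°. Just one of the two ways over the top was followed.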